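`[OH+]=C([C:5](C(F)(F)F)=[CH2:4])/[CH:9]=[CH:1]/C(F)(F)F`

Trifluoromethyl groups sit on C5 and on C1, and one carbon bearing oxygen stands between C5 and C9 in this cation: `[OH+]=C([C:5](C(F)(F)F)=[CH2:4])/[CH:9]=[CH:1]/C(F)(F)F>>OC1=[CH:9][C@H:1](C(F)(F)F)[CH2:4][C+:5]1C(F)(F)F`. The step drawn here, read from left to right, is a Nazarov cyclisation.

The reactant is a protonated ketone. Its central carbon has no label, so I'll call it the oxygen-bearing carbon. As drawn, it has a double bond to an oxygen that carries one hydrogen and the formal positive charge. Two arms hang from this carbon. On one side is C5, which bears a trifluoromethyl group and is double-bonded to C4, a methylene end with two hydrogens. On the other side is C9, with one hydrogen, double-bonded to C1, which has one hydrogen and the other trifluoromethyl group. That double bond is drawn trans, with the oxygen-bearing carbon and the trifluoromethyl group on opposite sides of it. The chain therefore reads C4, C5, the oxygen-bearing carbon, C9, C1, and its two ends are C4 and C1.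

One new bond closes, C4-C1. C4-C5 drops to a single bond, and C9-C1 drops to a single bond as well. The product is a five-membered carbocycle. C1 is now a stereocentre, bearing its hydrogen and trifluoromethyl group inside the new ring, and C4 is a ring methylene. The formal positive charge stands on C5, beside its trifluoromethyl group. The oxygen is now a neutral hydroxyl group on a single bond, and the oxygen-bearing carbon has its double bond to C9, which makes an enol.

Electronic energies in the gas phase, barriers from the reactant at its lowest located minimum; both levels on geometries from B3LYP-D3(BJ)/def2-SVP. At B3LYP-D3(BJ)/def2-SVP this step's barrier is 24.4 kcal/mol, at ωB97M-V/def2-TZVP 22.9 kcal/mol: a move by -1.5 kcal/mol. Its class, 130 steps computed alike, has a median of -1.2 kcal/mol for that change, with eight of ten from -3.5 kcal/mol to +0.6 kcal/mol: this step lies inside that span. Add the class's median to a barrier at B3LYP-D3(BJ)/def2-SVP: in eight of ten or more of these steps the sum lay within 2.3 kcal/mol of the barrier at ωB97M-V/def2-TZVP; on a next step of the class allow for as much. For this step the sum is 23.2 kcal/mol and the barrier at ωB97M-V/def2-TZVP 22.9 kcal/mol: 0.3 kcal/mol apart, within the allowance; without the median added the miss is 1.5 kcal/mol; this step is itself among the 130 steps counted.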